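The left side of this drawing, `COC(=O)[CH2:1][C:4]1([S@@:8](C)=[O:2])CCCC1>>COC(=O)[CH:1]=[C:4]1CCCC1.C[S:8][OH:2]`, is one molecule with two groups beside its reacting atoms: a methyl sulfoxide on C4 and a methyl ester on C1. The step drawn here, read from left to right, is a sulfoxide syn elimination. The molecule also holds a five-membered carbon ring. C4 is one of its atoms, bears no hydrogen and carries the sulfur S8. That sulfur has a methyl group and the oxygen O2, the latter drawn with a double bond, and S8 is drawn as a stereocentre with one defined configuration. C1 is a methylene carbon next to the ester carbonyl, and H1 is one of its two hydrogens. The right side holds two molecules. One is the ester again, now an alkene: C1 and C4 are joined by a double bond, and C1 carries one hydrogen. The other is a small sulfur compound, a chain made of the methyl group, S8, O2 and H1, in which S8 is no longer a stereocentre. Two bonds are gone from the left side: H1-C1 breaks and C4-S8 breaks. One bond is new: H1-O2 forms. C1-C4 rises to a double bond, and S8-O2 drops to a single bond. A reaction energy here is the product side's energy less the reactant side's, taken between the separate, relaxed molecules of the two sides; everything here is at B3LYP-D3(BJ)/def2-SVP in the gas phase, the geometries and harmonic frequencies too; throughout this class one molecule becomes two; each species counts as an ideal gas at 1 atm, 298.15 K; what is called the entropy term is minus the temperature times the change of entropy: plus where entropy is lost, minus where it is gained. A correction of -16.3 kcal/mol leads from this step's reaction energy of 8.7 kcal/mol in electronic energy to -7.6 kcal/mol in free energy. By itself the entropy term is -14.0 kcal/mol: each of the two products has translation and rotation of its own, where the one reactant had a single share; beside the entropy term stands -2.3 kcal/mol of zero-point energy and thermal enthalpy. Over 8,900 computed steps of every class in which one molecule becomes two (up to 27 non-hydrogen atoms), -15.2 kcal/mol is the median correction, and from -17.1 kcal/mol to -13.4 kcal/mol lie four in five; where no class is known, the rule by the count of molecules serves: take 15.2 kcal/mol off the electronic reaction energy and keep a margin of 1.9 kcal/mol. The margin is too narrow for some kinds of splitting, though, which take off about 18 kcal/mol. For the 127 steps counted in this class alone the correction has a median of -15.7 kcal/mol and spans -17.3 kcal/mol to -14.5 kcal/mol in four cases of five; the step told here stands inside that range. With the class known, take 15.7 kcal/mol off a further step's electronic reaction energy to get the one in free energy, with a margin of 1.6 kcal/mol (how far that range reaches from its median: at least four in five of the counted steps stay within that margin); what the margin covers is the correction's spread, not the error of a reaction energy. On this step the rule by the count of molecules gives -6.5 kcal/mol against -7.6 kcal/mol computed: 1.1 kcal/mol apart, inside the count's margin of 1.9 kcal/mol. By the class's rule the estimate is 8.7 kcal/mol less 15.7 kcal/mol, or -7.0 kcal/mol: a gap of 0.6 kcal/mol to the computed -7.6 kcal/mol, inside that rule's margin of 1.6 kcal/mol; of the two the class's rule lands nearer.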